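A: Take `C[C@@H:5]1[CH:7]=[C:3](c2cccc([N+](=O)[O-])c2)[CH2:1][S:8]1(=O)=O`. C5 carries a methyl group and C1 is a plain methylene, and each of them is bonded to S8, the sulfur with its two oxygens. C3 carries a phenyl ring with a nitro group meta to the point of attachment. C7, with one hydrogen, links C3 and C5.

B: Write out the step.

A: The step runs `C[C@@H:5]1[CH:7]=[C:3](c2cccc([N+](=O)[O-])c2)[CH2:1][S:8]1(=O)=O>>C/[CH:5]=[CH:7]\[C:3](c1cccc([N+](=O)[O-])c1)=[CH2:1].O=[S:8]=O`.

A: The step drawn here, read from left to right, is a cheletropic loss of sulfur dioxide from a 3-sulfolene to a diene.

B: What has to change?

A: The ring in the reactant has five members. C5-S8 breaks and C1-S8 breaks. C5-C7 rises to a double bond, C3-C1 rises to a double bond, and C7-C3 drops to a single bond.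

B: Then what is "the barrier" of this step? How high is it, and does the number stay put when we change the kind of energy or the level of theory?

A: We need a convention for that. Barriers are counted from the reactant at its lowest located minimum; unless something else is named they are given in electronic energy, in the gas phase, at ωB97M-V/def2-TZVP//B3LYP-D3(BJ)/def2-SVP. On that footing the calculation finds a barrier in electronic energy above the reactant at its lowest located minimum at ωB97M-V/def2-TZVP//B3LYP-D3(BJ)/def2-SVP in the gas phase that comes to 37.6 kcal/mol.

B: And once zero-point energy goes in?

A: The step then has a barrier in electronic energy with zero-point energy above the reactant at its lowest located minimum at ωB97M-V/def2-TZVP//B3LYP-D3(BJ)/def2-SVP in the gas phase that comes to 35.5 kcal/mol.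

B: What exactly is the enthalpy of activation?

A: The enthalpy of activation is the enthalpy difference between the transition state and the reactant, which adds thermal energy and the pressure-volume term to the electronic energy with its zero-point part. Here the step carries a barrier in enthalpy above the reactant at its lowest located minimum at ωB97M-V/def2-TZVP//B3LYP-D3(BJ)/def2-SVP in the gas phase that comes to 35.9 kcal/mol.

B: Now free energy?

A: The harmonic treatment yields a barrier in free energy (harmonic, 1 atm) above the reactant at its lowest located minimum at ωB97M-V/def2-TZVP//B3LYP-D3(BJ)/def2-SVP in the gas phase that comes to 34.9 kcal/mol.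

B: What about the low modes?

A: Treating them after Grimme yields a barrier in free energy (low modes after Grimme, 1 atm) above the reactant at its lowest located minimum at ωB97M-V/def2-TZVP//B3LYP-D3(BJ)/def2-SVP in the gas phase that comes to 34.9 kcal/mol.

B: And the standard state?

A: With the harmonic treatment, the other standard state brings a barrier in free energy (harmonic, 1 M) above the reactant at its lowest located minimum at ωB97M-V/def2-TZVP//B3LYP-D3(BJ)/def2-SVP in the gas phase that comes to 34.9 kcal/mol. With the Grimme treatment, it brings a barrier in free energy (low modes after Grimme, 1 M) above the reactant at its lowest located minimum at ωB97M-V/def2-TZVP//B3LYP-D3(BJ)/def2-SVP in the gas phase that comes to 34.9 kcal/mol.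

B: Keep the geometries and swap the level of theory. What do the other levels give?

A: With the saddle point and the minima on both sides kept as optimised at B3LYP-D3(BJ)/def2-SVP, the barrier in electronic energy above the reactant at its lowest located minimum in the gas phase comes to 23.4 kcal/mol at B3LYP-D3(BJ)/def2-SVP, 26.9 kcal/mol at B3LYP/6-31G(d), 36.4 kcal/mol at PBE0-D3(BJ)/def2-TZVP, 32.4 kcal/mol at ωB97X-D/def2-SVP and 37.6 kcal/mol at ωB97M-V/def2-TZVP.

B: Take each one against the level of the geometry.

A: Set against B3LYP-D3(BJ)/def2-SVP, B3LYP/6-31G(d)//B3LYP-D3(BJ)/def2-SVP raises the barrier, counted from the reactant at its lowest located minimum, by 3.5 kcal/mol, both in electronic energy in the gas phase. Then, set against B3LYP-D3(BJ)/def2-SVP, ωB97X-D/def2-SVP//B3LYP-D3(BJ)/def2-SVP raises the barrier, counted from the reactant at its lowest located minimum, by 8.9 kcal/mol, both in electronic energy in the gas phase. And, set against B3LYP-D3(BJ)/def2-SVP, PBE0-D3(BJ)/def2-TZVP//B3LYP-D3(BJ)/def2-SVP raises the barrier, counted from the reactant at its lowest located minimum, by 13.0 kcal/mol, both in electronic energy in the gas phase.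

B: Where does the step lead?

A: The step has a reaction energy of 13.9 kcal/mol in electronic energy between the minima at the two ends of the path at ωB97M-V/def2-TZVP//B3LYP-D3(BJ)/def2-SVP in the gas phase. The path shows a reaction energy of 1.5 kcal/mol in electronic energy between the minima at the two ends of the path at B3LYP-D3(BJ)/def2-SVP in the gas phase.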